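`COc1cccc(/[CH:3]=[CH:9]/[CH2:8][N:5]=[N+:1]=[N-:4])c1`

Which bonds change in this step, and what barrier does the calculation give for it? As drawn, a meta-methoxyphenyl ring sits on C3 and an azide group sits on C8 of the reactant: `COc1cccc(/[CH:3]=[CH:9]/[CH2:8][N:5]=[N+:1]=[N-:4])c1>>COc1cccc([C@H:3]([CH:9]=[CH2:8])[N:4]=[N+:1]=[N-:5])c1`. The step drawn here, read from left to right, is a [3,3]-sigmatropic shift of an allylic azide (Winstein rearrangement).

The reactant has a three-carbon chain, C3, C9 and C8. C3 carries the aryl ring and one hydrogen, C9 carries one hydrogen, and C8 is a methylene carbon that carries the azide group. C3 and C9 are joined by a double bond, drawn trans, and C9 and C8 by a single bond. The methoxy group stands on the ring, meta to the carbon bonded to C3, and the ring takes no part in the bond changes. The azide group is a chain of three nitrogens: N5 is bonded to C8, N1 is the central atom with a positive formal charge, and N4 is the terminal atom with a negative formal charge. Both nitrogen-nitrogen bonds are drawn double, in the reactant and in the product. The reactant has no stereocentre.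

The reacting atoms run in one line, C3, C9, C8, N5, N1, N4, and the two ends of that line become bonded. N4-C3 forms and N5-C8 breaks. C8-C9 rises to a double bond, and C9-C3 drops to a single bond. No ring forms or opens. New in the product is a stereocentre at C3, drawn as one configuration, which now bears the aryl ring, one hydrogen, the azide group through N4, and a vinyl group made of C9 and C8. The negative formal charge now stands on N5, the new terminal nitrogen.

Electronic energies in the gas phase, barriers from the reactant at its lowest located minimum; both levels on geometries from B3LYP-D3(BJ)/def2-SVP. The barrier of this step: 25.1 kcal/mol at B3LYP-D3(BJ)/def2-SVP; 22.6 kcal/mol at B3LYP-D3(BJ)/def2-TZVP; the move, -2.5 kcal/mol. That move has a median of -2.3 kcal/mol in its class (54 steps computed alike) and runs from -2.6 kcal/mol to -1.6 kcal/mol in eight of ten: this step lies inside that span. Add the class's median to a barrier at B3LYP-D3(BJ)/def2-SVP: in eight of ten or more of these steps the sum lay within 0.7 kcal/mol of the barrier at B3LYP-D3(BJ)/def2-TZVP; on a next step of the class allow for as much. For this step too the sum came within the allowance: 22.8 kcal/mol, 0.2 kcal/mol from its barrier at B3LYP-D3(BJ)/def2-TZVP; with nothing added the two barriers lie 2.5 kcal/mol apart; this step is one of the 54 steps counted.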